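Student: How high is the barrier for `c1cc(C2OCCO2)c[n:5]c1.C[C:1](=[O:6])[O:9][OH:7]>>c1cc(C2OCCO2)c[n+:5]([O-:7])c1.C[C:1]([OH:6])=[O:9]`, and what does its transition state look like?

Tutor: The forecaster pictured the lone pair of N5 attacking O7 along the axis of the O7-O9 bond. The step drawn here, read from left to right, is an oxidation of a pyridine at nitrogen to its N-oxide by a peracid. Partner A is `c1c[n:5]cc(C2OCCO2)c1`, which bears N5, and partner B is `C[C:1](=[O:6])[O:9][OH:7]`, which bears C1, H7, O6, O7 and O9.

Let us read the drawing slowly, the way you would with a pencil in hand. Partner A is a six-membered ring that holds N5. The carbon bearing the acetal, a five-membered ring with two oxygens, is joined through one ring carbon to N5. In partner B, C1 carries a methyl group and the doubly bonded O6. C1 is also joined to O9, O9 to O7, and O7 carries H7. Across the arrow, N5-O7 and H7-O6 form, and O7-H7 and O7-O9 break. O9-C1 rises to a double bond and C1-O6 drops to a single bond, so partner B leaves as a carboxylic acid with the former H7 on O6.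

Now, what would somebody expect who has only this drawing? The forecaster reasoned that O9 would leave as the carboxylate end of the acid. It reasoned that O7-O9 would have to stretch before enough positive character built on O7 for N5 to engage. The forecaster expected H7 to stay mostly on O7 at the transition state, with a contact to O6 that was shortened and still unformed. The forecaster concluded that the transition state should sit in the middle of the path, since O7-O9 would be far along and N5-O7 and the proton transfer only partly developed.

On the height of the climb, the forecaster judged that the acetal group would change little at N5. The forecaster reasoned that a reasonably good nucleophile should face a moderate electronic barrier. The forecaster argued that a free energy for two molecules coming together should add a penalty on top.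

Let us take the height first, as you asked about it first. For all the energies from here on, energies are given in free energy (low modes after Grimme, 1 M) at ωB97M-V/def2-TZVP//B3LYP-D3(BJ)/def2-SVP in the gas phase, unless something else is named, and a barrier is counted from the separated molecules. Start with electronic energy alone, where the calculation has a barrier in electronic energy above the separated molecules at B3LYP-D3(BJ)/def2-SVP in the gas phase that comes to 11.7 kcal/mol. Now the figure your question is about: the same step has a barrier in free energy (low modes after Grimme, 1 M) above the separated molecules at ωB97M-V/def2-TZVP//B3LYP-D3(BJ)/def2-SVP in the gas phase that comes to 32.0 kcal/mol. The blind forecast of 27.0 kcal/mol for the barrier in free energy (low modes after Grimme, 1 M) above the separated molecules at ωB97M-V/def2-TZVP//B3LYP-D3(BJ)/def2-SVP in the gas phase lies 5.0 kcal/mol under the calculated value. Past the saddle point, the computed step ends with a -21.0 kcal/mol reaction energy in free energy (low modes after Grimme, 1 M) between the separate, relaxed molecules of the two sides at ωB97M-V/def2-TZVP//B3LYP-D3(BJ)/def2-SVP in the gas phase.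

Next comes the geometry. The path runs in one stage. The peroxide link begins with an O7-O9 distance of 1.43 Å at the reactant end of the path, and the optimised structure has an O7-O9 distance of 1.89 Å at the transition state. The forecast of 1.88 Å for O7-O9 is 0.01 Å shorter than the calculated value and counts as a hit.

Now take the contact that H7 reaches for. The acid on the product side has an H7-O6 distance of 1.01 Å at the product end of the path, and the transition state has an H7-O6 distance of 1.59 Å at the transition state. The forecast of 1.65 Å for H7-O6 is 0.06 Å longer than the calculated value and counts as a hit. The bond that H7 leaves shows an O7-H7 distance of 1.01 Å at the reactant end of the path, and the transition state has an O7-H7 distance of 1.02 Å at the transition state. The bond to nitrogen shows an N5-O7 distance of 1.82 Å, and the product end has an N5-O7 distance of 1.29 Å at the product end of the path.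

How far has each change come, and where has the charge gone? To answer that, charges are IAO charges and bond orders are Wiberg bond orders in the IAO basis, at B3LYP-D3(BJ)/def2-SVP. Partner A has given up 0.44 e of charge at the transition state, and partner B has taken up 0.44 e of charge at the transition state. You can trace it on N5, with -0.25 e on N5 at the reactant end of the path and -0.03 e on N5 at the transition state. At O9 the same comparison gives -0.18 e on O9 at the reactant end of the path and -0.39 e on O9 at the transition state.

What does reaching this shape cost each partner? The electronic distortion energy of partner A at B3LYP-D3(BJ)/def2-SVP in the gas phase, 1.4 kcal/mol, is smaller than that of partner B, 32.3 kcal/mol. Against that, the calculation has an electronic interaction energy of -21.9 kcal/mol between the two distorted partners at the transition state at B3LYP-D3(BJ)/def2-SVP in the gas phase.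

Last, look at the four bonds themselves. O7-O9 stands at 54% of its change in bond order at the transition state, and N5-O7 stands at 37% of its change in bond order. H7-O6 stands at 25% of its change in bond order, and O7-H7 stands at 2% of its change in bond order. The four forming and breaking bonds have made 30% of their change in bond order on average, with a synchronicity of 0.64 at the transition state. The blind forecast that the transition state would be central does not hold: the transition state is early.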